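`COB(OC)[C@H]1C[C@H:2]2[CH:6]=[N:1][C@:5]1(C)[N:8]=[N:3]2>>COB(OC)[C@H]1C[CH:2]=[CH:6][N:1]=[C:5]1C.[N:3]#[N:8]`

`C[C@@:5]12CC[C@@H:2]([CH:6]=[N:1]1)[N:3]=[N:8]2>>C[C:5]1=[N:1][CH:6]=[CH:2]CC1.[N:3]#[N:8]`

Each of the two reactions drawn here, read from left to right, is a retro-Diels-Alder loss of dinitrogen from the bridged adduct of an azine and an alkene or allene.

What stays the same in the dimethoxyboryl member and the hydrogen member is the cage and the bonds that change in it. Each starting molecule is a bridged bicycle with three bridges of two atoms each. The bridgehead atoms are C2, which carries a hydrogen, and C5, which carries a methyl group. One bridge is the nitrogen pair N3 and N8, joined by a double bond, with N3 on C2 and N8 on C5. Another is C6 and N1, also joined by a double bond, with C6 on C2 and N1 on C5. The remaining bridge has two carbons: a methylene group on C2 and a ring carbon on C5. In both members C5-N8 and N3-C2 break, and no new bond joins atoms that were apart. N8-N3 rises to a triple bond. C5-N1 and C2-C6 each rise to a double bond, and C6-N1 drops to a single bond. The one group that is changed sits on the ring carbon bonded to C5: the dimethoxyboryl member has a boron with two methoxy groups there, and the hydrogen member has a hydrogen. That carbon keeps all its ring bonds and stands next to a reacting atom, C5. The products of each member are dinitrogen and a six-membered ring with one nitrogen atom, and the changed group stays on its carbon in that ring.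

The barriers are given in electronic energy, all of them at B3LYP-D3(BJ)/def2-SVP; gaps of 1.0 kcal/mol or less are left uncalled; the energies in both media rest on the geometries optimised in the gas phase; both members' barriers are counted from the reactant at its lowest located minimum.

In the gas phase one finds a barrier of 7.9 kcal/mol for the dimethoxyboryl member and of 7.1 kcal/mol for the hydrogen member, a gap of 0.8 kcal/mol: too close to call.

The barriers in a conductor-like polarizable continuum model of acetonitrile are 10.0 kcal/mol for the dimethoxyboryl member and 8.9 kcal/mol for the hydrogen member, a gap of 1.1 kcal/mol with the hydrogen member as the lower.

The dimethoxyboryl member's barrier moves by +2.1 kcal/mol from the gas phase to the conductor-like model of acetonitrile, the hydrogen member's by +1.8 kcal/mol; the gap between the two, counted as the hydrogen member's barrier less the dimethoxyboryl member's, changes from -0.8 kcal/mol to -1.1 kcal/mol, by 0.3 kcal/mol.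

Among 416 counted pairs that 385 reactions of the class form, 1.7 kcal/mol is the median size of a barrier's move and 0.1 kcal/mol that of a gap's; eight of ten gaps move by 0.3 kcal/mol or less; the order that is called in the gas phase, in 71 pairs, stands in the conductor-like model of acetonitrile in 44, is turned round in none and is too close to call in 27; this pair is among those counted.

When a further pair of the class is taken up, the gap in the conductor-like model of acetonitrile is estimated as the gap in the gas phase, plus or minus 0.3 kcal/mol in eight cases of ten; a single barrier is another matter: its median move, 1.7 kcal/mol, is at least twice the gap's, 0.1 kcal/mol; how true the continuum model is lies outside these numbers.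

Here the gap moves by 0.3 kcal/mol, which is within the allowance of 0.3 kcal/mol; the order of the two is too close to call in the gas phase and called in the conductor-like model of acetonitrile, with the hydrogen member the lower.

How often such an estimate holds was counted on some computed cases of the class; for further cases it may hold less often.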